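Which bonds have to be made and broken in `CC(C)C(C)(C)[C:7]#[CH:9].C[S:1][OH:2]>>CC(C)C(C)(C)/[CH:7]=[CH:9]/[S@@:1](C)=[O:2]`, and what does each molecule look like on both sides?

Two bonds have to be made, C7-H2 and C9-S1, and one has to be broken, O2-H2. As drawn, from left to right, this step is a syn addition of a sulfenic acid to an alkyne over five centres, giving the vinyl sulfoxide. The alkyne `[CH:9]#[C:7]C(C)(C)C(C)C` ends in C9, which carries one hydrogen and is joined to C7 by a triple bond. C7 carries no hydrogen; its other neighbour is a carbon bearing two methyl groups and an isopropyl group. In the sulfenic acid `C[S:1][OH:2]`, S1 bears a methyl group and O2, and O2 bears H2. The two reactants combine into one product, and every atom of both is present in it. In the vinyl sulfoxide `CC(C)C(C)(C)/[CH:7]=[CH:9]/[S@@:1](C)=[O:2]`, H2 has passed from O2 to C7, and S1 is attached to C9. C7-C9 is a double bond there, and C7 and C9 each carry one hydrogen. The former H2 on C7 and S1 on C9 stand on the same side of that double bond as drawn, with the alkyl group opposite S1. The sulfur-oxygen link, single in the acid, is drawn double in the product. S1 now bears the methyl group, O2 and C9, and it is drawn with a defined configuration. All three molecules are drawn neutral, with no formal charges.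

Reaction energies are differences between the separate, relaxed molecules of the two sides; the energies are electronic, in the gas phase; the geometries come from B3LYP-D3(BJ)/def2-SVP and stay the same at both levels. This step's reaction energy is -27.1 kcal/mol at M06-2X/def2-TZVP and -30.1 kcal/mol at ωB97M-V/def2-TZVP; that is a shift of -3.0 kcal/mol. Among the 289 steps counted for this class, the shift has its median at -2.9 kcal/mol; -3.4 kcal/mol to -2.6 kcal/mol holds eight of ten; this step, one of those counted, lies inside that span. Given a further step of the class, its reaction energy at M06-2X/def2-TZVP less 2.9 kcal/mol stands for the one at ωB97M-V/def2-TZVP; the margin is 0.5 kcal/mol, as far as that span reaches from the median; that margin is on the change of level alone. On this step: -27.1 kcal/mol less 2.9 kcal/mol gives -30.0 kcal/mol; at ωB97M-V/def2-TZVP the calculation gives -30.1 kcal/mol, a gap of 0.1 kcal/mol, inside the margin.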